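Look at `COC(=O)[C:8]1=[CH:4][C@@H:5]2[C@@H](C=O)[C@H](C)[C@H:9]1[O:1][C:7]2=O>>COC(=O)[C:8]1=[CH:9][C@@H](C)[C@H](C=O)[CH:5]=[CH:4]1.O=[C:7]=[O:1]` and start with the groups. C8 carries the methyl ester and is double-bonded to C4, which bears a hydrogen. C5, next to C4, bears a hydrogen and the carbonyl carbon C7. C9, on the other side of C8, bears a hydrogen and the oxygen O1. The aldehyde group sits on the ring carbon next to C5, and the methyl group sits on the ring carbon next to C9; those two carbons are bonded to each other. C7 holds its carbonyl oxygen and a single bond to O1, so a link of two atoms, C7 and O1, runs across the carbon ring from C5 to C9. The carbon ring of the starting material has six atoms. In this one step C5-C7 breaks and C9-O1 breaks, and the link leaves as carbon dioxide, a separate molecule in which O1-C7 rises to a double bond. In the ring that remains, C5-C4 rises to a double bond, C8-C9 rises to a double bond, and C4-C8 drops to a single bond. C5 still bears a hydrogen but has lost its bond to the carbonyl carbon, and C9 bears a hydrogen with its oxygen gone. A card (the numbers of one class's reactions, counted together) of this reaction's class rests on 30 reactions that we have computed ourselves; each is, as drawn, a retro-Diels-Alder loss of carbon dioxide from the bicyclic adduct of a 2-pyrone and an alkene; these reactions all start from the adduct of 2-pyrone, methyl 2-pyrone-3-carboxylate or methyl 2-pyrone-5-carboxylate, and an alkene that bears two or three groups on its double bond. At ωB97M-V/def2-TZVP//B3LYP-D3(BJ)/def2-SVP in the gas phase, all energies are electronic; a barrier counts from the minimum at the reactant end of the path. With 38.5 kcal/mol as their median, eight of ten of the card's barriers fall between 37.2 kcal/mol and 40.1 kcal/mol. The card's test on itself: each member is left out in turn and given the median of the others; the mean absolute error is 1.2 kcal/mol, and 93% of the estimates lie within two kcal/mol. The card's estimate for this reaction, made without it, comes to 38.5 kcal/mol. 37.7 kcal/mol is the barrier from this reaction's own calculation. Among the card's barriers this one lies inside the span that holds eight of ten. The estimate missed by 0.8 kcal/mol, too high; that is smaller than the card's mean error of 1.2 kcal/mol. At the saddle point, for C5-C7 the card's middle eight tenths run from 1.77 Å to 1.85 Å, the card's estimate is 1.81 Å, the calculated length 1.83 Å; for C9-O1 the card's middle eight tenths run from 2.11 Å to 2.23 Å, the card's estimate is 2.17 Å, the calculated length 2.14 Å.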